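`CSc1nc([CH:5]=[O:7])co1.[MnH:4]<-1<-2(<-[C-]#[O+])(<-[C-]#[O+])<-[P:3](C(C)C)(CC[NH:1]1CC[P]2(C(C)C)C(C)C)C(C)C`

Take the aldehyde group, C5 with O7, bonded to a five-membered oxazole ring at the carbon beside the ring nitrogen, with a methylthio group on the carbon between the ring nitrogen and the ring oxygen. A student asks: what does it cost this aldehyde to pull H4 off the metal? Here are the partners, an oxazole carbaldehyde and a manganese hydride pincer complex, in the step itself: `CSc1nc([CH:5]=[O:7])co1.[MnH:4]<-1<-2(<-[C-]#[O+])(<-[C-]#[O+])<-[P:3](C(C)C)(CC[NH:1]1CC[P]2(C(C)C)C(C)C)C(C)C>>CSc1nc([CH2:5][O-:7])co1.[Mn+:4]<-1<-2(<-[C-]#[O+])(<-[C-]#[O+])<-[P:3](CC[NH:1]1CC[P]2(C(C)C)C(C)C)(C(C)C)C(C)C`. The origin of the energies and coordinates is OrbMol v2, a neural network potential. Look first at how the partners meet. The two molecules form one complex at the start. At the start Mn4 bears two carbon monoxide ligands and an amine pincer with two diisopropylphosphino arms. The amine nitrogen N1 carries H1, and H4 is bonded directly to Mn4. As the drawing has it, C5-H4 forms while Mn4-H4 breaks. What happens here is a hydride transfer from manganese to a carbonyl carbon, which gives an ion pair. All three points were treated with paired spins, as a singlet.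

The forecaster was given the structures, the type of step, the method and a remark on the start, but no number. The forecaster reasoned that the phosphine arms and the amine donated enough electron density to keep the hydride on Mn4 nucleophilic, despite the withdrawing carbonyl ligands. It judged that the place of H4 on the metal loosened that bond. It expected the electron-poor oxazole ring to activate C5, with the sulfur substituent donating only weakly. It reasoned that N1-H1 would hold O7 by a hydrogen bond as charge built there, which would put the barrier well below that of an unassisted transfer. It judged that separating charge in the gas phase cost energy, but that the tight contact of the alkoxide with N1-H1 and the attraction to the five-coordinate cation would leave the step only mildly uphill. From that uphill step it expected a somewhat late saddle point, with C5-H4 well formed but still long, and Mn4-H4 stretched.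

That was the forecast, and here is what the calculation found. OrbMol v2 was fitted to ωB97M-V/def2-TZVPD, and a small network trained at this level on like steps corrected the electronic energies. Zero-point energy is missing from the electronic energies, while a hydrogen moves in this step. The scale is gas-phase electronic energy, from the starting form. The answer to the student is a climb of 2.1 kcal/mol to the saddle point. The start is one located arrangement of the partners, in one conformer, which need not be the lowest. For the barrier the forecast stood at 11.0 kcal/mol, 8.9 kcal/mol too high. Counted from the start, the final form is 2.4 kcal/mol lower. On end minus start the forecaster said 6.0 kcal/mol, which is 8.4 kcal/mol too high. In one direction, forward or back, the barrier lies near the method's error.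

Now turn to the geometry of the transfer. C5-H4 is 1.68 Å at the top, and the guess of 1.55 Å for C5-H4 in the transition structure ended up 0.13 Å too short. Mn4-H4 is 1.67 Å at the top, and for Mn4-H4 in the transition state the forecast stood at 1.72 Å, 0.05 Å too long. Taking the transfer as a whole, at the top the angle Mn4-H4-C5 comes to 150°. Watch the amine as well: O7···H1 is 1.92 Å at the top, and at the top N1-H1 comes to 1.03 Å. In the aldehyde group, O7-C5 is 1.24 Å at the top. For the pincer, Mn4-N1 is 2.14 Å at the top, and Mn4-P3 stands at 2.27 Å at the top.

Two features of the final form deserve a look. Though it is not drawn, at the end H4 is still held by Mn4 as well. At the end H1 is still on N1 and holds O7, and the two ions lie together as a pair. No bond lengths are given for the start and the end, as too few were checked.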